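`CC(=O)c1ccc([C:4]2=[C:2](Cl)[C:3](=[O:6])[C:10](=[O:7])[O:9]2)cc1>>CC(=O)c1ccc([C:4]([C:2](Cl)=[C:3]=[O:6])=[O:9])cc1.[C-:10]#[O+:7]`

`Cl[C:2]1=[C:4](Br)[O:9][C:10](=[O:7])[C:3]1=[O:6]>>[O+:7]#[C-:10].Cl[C:2]([C:4](Br)=[O:9])=[C:3]=[O:6]`

As drawn, from left to right, either reaction is a loss of carbon monoxide from a furan-2,3-dione to an alpha-oxoketene.

The 4-acetylphenyl member and the bromo member share one five-membered ring, made of a single oxygen and four carbons. Going round it, O9 is bonded to C10, C10 to C3 and C3 to C2; C2 is double-bonded to C4, and C4 is bonded back to O9. C10 carries O7 and C3 carries O6, each as a carbonyl oxygen, and C2 carries a chlorine atom. In both reactions O9-C10 and C10-C3 break, and the drawing shows no new bond between atoms that were separate. C10 leaves with O7 as carbon monoxide, and C10-O7 rises to a triple bond. In the open chain that remains, O9-C4 rises to a double bond, C2-C4 drops to a single bond and C3-C2 rises to a double bond. C4 is then a carbonyl carbon bearing O9, and C3 is doubly bonded to both C2 and O6. The one group that differs stands on C4. The 4-acetylphenyl member has a benzene ring attached there through one ring carbon, with an acetyl group on the ring carbon opposite; the bromo member has a bromine atom. C4 is bonded directly to O9, one end of the breaking bond O9-C10, and the bond from C4 to the group is neither made nor broken. The products of each reaction are carbon monoxide and an open-chain ketene that retains the group on C4 and the chlorine atom on C2.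

Two barriers that lie 1.0 kcal/mol or less apart count as too close to call; either member's barrier starts from the reactant at its lowest located minimum; the geometries come from the gas phase for both media; all barriers here are electronic energies from one level, B3LYP-D3(BJ)/def2-SVP.

In the gas phase, the 4-acetylphenyl member has a barrier of 35.0 kcal/mol and the bromo member one of 21.7 kcal/mol: the bromo member has the lower one, by 13.3 kcal/mol.

In a conductor-like polarizable continuum model of toluene the calculation gives 36.5 kcal/mol for the 4-acetylphenyl member and 22.6 kcal/mol for the bromo member: the bromo member has the lower one, by 13.9 kcal/mol.

The 4-acetylphenyl member's barrier moves by +1.5 kcal/mol from the gas phase to the conductor-like model of toluene, the bromo member's by +0.9 kcal/mol; the bromo member's barrier less the 4-acetylphenyl member's makes a gap of -13.3 kcal/mol before the change and of -13.9 kcal/mol after, a move of 0.6 kcal/mol.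

With 345 pairs of 238 reactions of this class counted, the sizes of the moves have these medians: 1.6 kcal/mol for a barrier, 0.2 kcal/mol for a gap; for eight of ten gaps the move is 0.5 kcal/mol or less; where the gap is called in the gas phase, in 196 pairs, the order holds in the conductor-like model of toluene in 185, turns in none and is too close to call in 11; this pair is among those counted.

Where a further pair of the class comes in, the estimate of the gap in the conductor-like model of toluene is the gap in the gas phase, to within 0.5 kcal/mol in eight cases of ten; a single barrier is another matter: its median move, 1.6 kcal/mol, is at least twice the gap's, 0.2 kcal/mol; the 0.5 kcal/mol comes from the spread of the gaps' moves and holds nothing of the error of the continuum model.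

The gap of this pair moves by 0.6 kcal/mol, which lies beyond the 0.5 kcal/mol of eight in ten; the bromo member has the lower barrier in the gas phase and in the conductor-like model of toluene alike: the order holds.

How often such an estimate holds was counted on some computed cases of the class; for further cases it may hold less often.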